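How high is the barrier of this step, and how does the number differ from level to level on one set of optimised structures?

At the saddle point of `CC(C)(C)[C:7]1=[CH:6]C[CH:2]=[CH:5]1.N#C[C:9]#[C:4]C#N>>CC(C)(C)[C:7]1=[CH:5][C@@H:2]2C[C@H:6]1[C:9](C#N)=[C:4]2C#N` the reacting atoms form a ring of six atoms: C6, C7, C5, C2, C4 and C9. C7 carries the tert-butyl group, a methylene group links C6 to C2, and C4 and C9 each carry a cyano group. The step drawn here, read from left to right, is a Diels-Alder reaction with an alkyne as the dienophile. Two bonds form, C6-C9 and C2-C4. C7-C5 rises to a double bond, C6-C7 and C5-C2 each drop to a single bond, and C9-C4 drops from a triple to a double bond.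

The saddle point and the minima on both sides were optimised at B3LYP-D3(BJ)/def2-SVP; every other level named below is a single point on those structures. How high is the barrier at the level of the geometry, what energy does the whole step carry, and what shift does each other level bring? Energies are given in electronic energy at B3LYP-D3(BJ)/def2-SVP in the gas phase and a barrier is counted from the separated molecules, unless something else is named. For the saddle point the calculation arrives at a barrier of 4.1 kcal/mol at B3LYP-D3(BJ)/def2-SVP in the gas phase, in electronic energy, above the separated molecules. The two sides of the step are separated by a reaction energy of -43.3 kcal/mol at B3LYP-D3(BJ)/def2-SVP in the gas phase, in electronic energy, between the separate, relaxed molecules of the two sides.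

What does B3LYP/6-31G(d) give for the same structures? The saddle point comes to a barrier of 12.9 kcal/mol at B3LYP/6-31G(d)//B3LYP-D3(BJ)/def2-SVP in the gas phase, in electronic energy, above the separated molecules. Set against B3LYP-D3(BJ)/def2-SVP, B3LYP/6-31G(d)//B3LYP-D3(BJ)/def2-SVP raises the barrier, counted from the separated molecules, by 8.8 kcal/mol; both barriers are in electronic energy in the gas phase. For the whole step there is a reaction energy of -35.4 kcal/mol at B3LYP/6-31G(d)//B3LYP-D3(BJ)/def2-SVP in the gas phase, in electronic energy, between the separate, relaxed molecules of the two sides.

Then comes M06-2X/6-31G(d). Its single points yield a barrier of 6.1 kcal/mol at M06-2X/6-31G(d)//B3LYP-D3(BJ)/def2-SVP in the gas phase, in electronic energy, above the separated molecules. Set against B3LYP-D3(BJ)/def2-SVP, M06-2X/6-31G(d)//B3LYP-D3(BJ)/def2-SVP raises the barrier, counted from the separated molecules, by 2.0 kcal/mol; both barriers are in electronic energy in the gas phase. The step as a whole has a reaction energy of -48.3 kcal/mol at M06-2X/6-31G(d)//B3LYP-D3(BJ)/def2-SVP in the gas phase, in electronic energy, between the separate, relaxed molecules of the two sides.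

The next pair of levels starts with ωB97X-D/def2-SVP. The saddle point here has a barrier of 7.5 kcal/mol at ωB97X-D/def2-SVP//B3LYP-D3(BJ)/def2-SVP in the gas phase, in electronic energy, above the separated molecules. Set against B3LYP-D3(BJ)/def2-SVP, ωB97X-D/def2-SVP//B3LYP-D3(BJ)/def2-SVP raises the barrier, counted from the separated molecules, by 3.4 kcal/mol; both barriers are in electronic energy in the gas phase. The two sides stand apart by a reaction energy of -51.2 kcal/mol at ωB97X-D/def2-SVP//B3LYP-D3(BJ)/def2-SVP in the gas phase, in electronic energy, between the separate, relaxed molecules of the two sides.

Its partner in the pair is ωB97X-D/6-311+G(d,p). On the same structures the calculation has a barrier of 8.3 kcal/mol at ωB97X-D/6-311+G(d,p)//B3LYP-D3(BJ)/def2-SVP in the gas phase, in electronic energy, above the separated molecules. Set against B3LYP-D3(BJ)/def2-SVP, ωB97X-D/6-311+G(d,p)//B3LYP-D3(BJ)/def2-SVP raises the barrier, counted from the separated molecules, by 4.2 kcal/mol; both barriers are in electronic energy in the gas phase. For the whole step the energy is a reaction energy of -47.7 kcal/mol at ωB97X-D/6-311+G(d,p)//B3LYP-D3(BJ)/def2-SVP in the gas phase, in electronic energy, between the separate, relaxed molecules of the two sides.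

That leaves PBE0-D3(BJ)/def2-SVP. The whole step comes to a reaction energy of -54.1 kcal/mol at PBE0-D3(BJ)/def2-SVP//B3LYP-D3(BJ)/def2-SVP in the gas phase, in electronic energy, between the separate, relaxed molecules of the two sides. Set against B3LYP-D3(BJ)/def2-SVP, PBE0-D3(BJ)/def2-SVP//B3LYP-D3(BJ)/def2-SVP lowers the barrier, counted from the separated molecules, by 2.8 kcal/mol; both barriers are in electronic energy in the gas phase. From its two starting points, the saddle point comes out with a barrier of 1.3 kcal/mol at PBE0-D3(BJ)/def2-SVP//B3LYP-D3(BJ)/def2-SVP in the gas phase, in electronic energy, above the separated molecules and with a barrier of 9.4 kcal/mol at PBE0-D3(BJ)/def2-SVP//B3LYP-D3(BJ)/def2-SVP in the gas phase, in electronic energy, above the complex of the two partners. Keep basis-set superposition in mind: with a double-zeta basis, partners that sit close use each other's basis functions, so the complex and the saddle point both come out a few kcal/mol too low relative to the separated molecules.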